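Read the drawing before anything else: `CC(C)[N+:6](=[CH2:7])[C-:1](C#N)[C:3](C#N)=[O:8]>>CC(C)[N:6]1[CH2:7][O:8][C:3](C#N)=[C:1]1C#N`. N6 carries an isopropyl group and a formal positive charge, and a double bond joins it to the methylene end, C7. The other neighbour of N6 is C1, which carries a formal negative charge and a cyano group. Next to C1 stands C3, with a second cyano group and the carbonyl oxygen, O8. As drawn, from left to right, this step is a ring closure of an acyl azomethine ylide to a 4-oxazoline.

What must change for the right-hand side to appear? C7-O8 forms, and the product is drawn with a five-membered ring. C3-O8 drops to a single bond. N6-C7 drops to a single bond as well, and C1-C3 rises to a double bond. The formal charges of the reactant are gone from the drawn product.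

None of this tells how high the barrier stands. Two things have to be known: what height the closure needs, and how much that height depends on the level at which it is evaluated. A third question concerns the energy between the two ends of the step. Each number also needs a stated origin. The saddle point and the minima on both sides were optimised at B3LYP-D3(BJ)/def2-SVP, and every other level here is a single point on those structures. Here the level is B3LYP-D3(BJ)/def2-SVP in the gas phase, energies are told in electronic energy and a barrier is measured from the reactant at its lowest located minimum, save where something else is named.

What does the optimisation level itself say about the height? It yields a 9.7 kcal/mol barrier in electronic energy above the reactant at its lowest located minimum at B3LYP-D3(BJ)/def2-SVP in the gas phase. Is that number tied to its basis set? One single point brings an 8.7 kcal/mol barrier in electronic energy above the reactant at its lowest located minimum at B3LYP-D3(BJ)/6-31G(d)//B3LYP-D3(BJ)/def2-SVP in the gas phase. A second single point brings a 9.6 kcal/mol barrier in electronic energy above the reactant at its lowest located minimum at B3LYP-D3(BJ)/def2-TZVP//B3LYP-D3(BJ)/def2-SVP in the gas phase.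

Now the two ends of the step, reactant and ring. The optimisation level yields a -3.1 kcal/mol reaction energy in electronic energy between the reactant and the product, each at its lowest located minimum at B3LYP-D3(BJ)/def2-SVP in the gas phase. The first single point comes with a -3.6 kcal/mol reaction energy in electronic energy between the reactant and the product, each at its lowest located minimum at B3LYP-D3(BJ)/6-31G(d)//B3LYP-D3(BJ)/def2-SVP in the gas phase. The second comes with a -2.2 kcal/mol reaction energy in electronic energy between the reactant and the product, each at its lowest located minimum at B3LYP-D3(BJ)/def2-TZVP//B3LYP-D3(BJ)/def2-SVP in the gas phase.

One check remains for the sceptic: how far apart do the barriers stand when set against the optimisation level? From B3LYP-D3(BJ)/def2-SVP to B3LYP-D3(BJ)/def2-TZVP//B3LYP-D3(BJ)/def2-SVP the barrier, counted from the reactant at its lowest located minimum, moves by 0.1 kcal/mol: the two values count as about the same; both barriers are in electronic energy in the gas phase.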